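Question: how does `C=NC(C)C` expel methane in one step, how high is the barrier, and how does a forecast made from the structures alone compare with the calculation?

The forecaster could see the drawn structures, the list of bonds that change, the level and the medium. It could see no energy, no length and no bond order. The structures are these: `C[CH:3]([N:1]=[CH2:8])[CH3:7]>>C[CH:3]=[N+:1]=[CH-:8].[CH4:7]`. The reactant carries a methylene group, C8, doubly bonded to N1, and N1 is singly bonded to C3, which bears two methyl groups. One of these methyl groups is C7. In the step C3-C7 breaks, C8-H8 breaks, and C7-H8 forms, so that C7 leaves with H8 as methane, `C`. What remains is `[CH-:8]=[N+:1]=[CH:3]C`, drawn with a positive formal charge on N1 and a negative one on C8.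

The forecaster reasoned that H8 has to cross a small cyclic array made up of C7, C3, N1, C8 and H8. It expected the angle at the migrating hydrogen to be bent away from linear, and it expected poor overlap for the new bond to C7. The forecaster argued that this geometry alone should push the barrier up. The forecaster also thought that the bonds given up would be poorly repaid by the one bond of methane and by a cumulated, charge-separated fragment. It expected the remaining methyl group on C3 to give little help. The forecaster pictured C7 as picking up H8 only when its bond to C3 would be almost gone. From the unfavourable balance the forecaster concluded that the transition state should look like the products. C3-C7 should then be long there, and C7-H8 should be close to a stretched bond between carbon and hydrogen.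

Now the geometry of the calculation. The bond from C3 to the leaving methyl group starts as C3-C7 measuring 1.53 Å at the reactant end of the path, and the optimised saddle point has C3-C7 measuring 2.40 Å at the transition state. On this distance, the forecast of 2.25 Å for C3-C7 came out 0.15 Å too short, which counts as a hit. The hydrogen lies between its two carbon atoms, with C8-H8 measuring 1.39 Å and C7-H8 measuring 1.42 Å. The forecast of 1.45 Å for C7-H8 came out 0.03 Å too long, which counts as a hit.

The motion across the saddle point is described by a single imaginary frequency of 1520i cm-1. Within that mode, of the stretching of the three forming and breaking bonds in the imaginary mode, C7-H8 makes up 56%, and of the stretching of the three forming and breaking bonds in the imaginary mode, C8-H8 makes up 43%.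

For the energy a convention is needed: the level is M06-2X/def2-TZVP//B3LYP-D3(BJ)/def2-SVP in the gas phase and the energies are given in electronic energy, unless something else is named; a barrier is counted from the minimum at the reactant end of the path. The step costs a reaction energy of 43.7 kcal/mol in electronic energy between the minima at the two ends of the path at M06-2X/def2-TZVP//B3LYP-D3(BJ)/def2-SVP in the gas phase. The geometry level itself yields a barrier in electronic energy above the minimum at the reactant end of the path at B3LYP-D3(BJ)/def2-SVP in the gas phase that comes to 79.0 kcal/mol. The climb to the saddle point comes out as a barrier in electronic energy above the minimum at the reactant end of the path at M06-2X/def2-TZVP//B3LYP-D3(BJ)/def2-SVP in the gas phase that comes to 85.7 kcal/mol. As to its height, the blind forecast of 88.0 kcal/mol for the barrier in electronic energy above the minimum at the reactant end of the path at M06-2X/def2-TZVP//B3LYP-D3(BJ)/def2-SVP in the gas phase came out 2.3 kcal/mol too high.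

What remains is how far each bond has come at the saddle point. For this, the charges are IAO charges and the bond orders are of Wiberg's kind, in the IAO basis, at B3LYP-D3(BJ)/def2-SVP. For the bond to the leaving methyl group, C3-C7 has made 65% of its change in bond order at the transition state. For the hydrogen, C7-H8 has made 49% of its change in bond order, and C8-H8 has made 48% of its change in bond order. Over all of them, on average the three forming and breaking bonds stand at 54% of their change in bond order. Regarding the place of the saddle point on the path, the blind forecast that the transition state would be late does not hold: this is a central transition state.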